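In `C[C:4](C)=[N+:9]=[N-:8].C[N:6]=[CH2:3]>>C[N:6]1[N:8]=[N:9][C:4](C)(C)[CH2:3]1`, two bonds have to be made, N6-N8 and C4-C3, and no bond has to be broken outright. C3-N6 drops to a single bond, and C4-N9 drops to a single bond. What of N8-N9? It is drawn as a double bond on both sides of the arrow, so the drawing alone settles nothing about it.

Take nothing on trust, and check the partners atom by atom. In `C[C:4](C)=[N+:9]=[N-:8]`, C4 carries two methyl groups and is joined to N9, and N9 is joined to the terminal N8. In `C[N:6]=[CH2:3]`, N6 carries a methyl group, and C3 is a methylene end doubly bonded to N6. Now read round the drawn product `C[N:6]1[N:8]=[N:9][C:4](C)(C)[CH2:3]1`: N6, N8, N9, C4 and C3 make a ring of five atoms.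

That drawing leaves several things open. In how many stages does the path run?

The path runs in one stage.

Any further claim needs its terms fixed. What follows is electronic energy at B3LYP-D3(BJ)/def2-SVP in the gas phase wherever nothing else is named, with each barrier counted from the complex of the two partners, and charges are IAO charges and bond orders are Wiberg bond orders in the IAO basis.

Where on the path does the transition state lie? The transition state lies at 40% of the stretch of the path in which the bonds change. How far have the bond changes come at that saddle point? Judged by how far the bond changes have come, the transition state is early. Which of the two new bonds has come further there? At the transition state, C4-C3 is further along than N6-N8.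

How high does that saddle point stand? The climb comes out as a barrier of 17.4 kcal/mol in electronic energy above the complex of the two partners at B3LYP-D3(BJ)/def2-SVP in the gas phase. Checked once more, the calculation gives a barrier of 17.4 kcal/mol in electronic energy above the complex of the two partners at ωB97M-V/def2-TZVP//B3LYP-D3(BJ)/def2-SVP in the gas phase.

Beyond the saddle point, how far apart do N6 and N8 stand, and C4 and C3? 49% into the stretch of the path in which the bonds change, the electronic energy at B3LYP-D3(BJ)/def2-SVP in the gas phase stands at 16.0 kcal/mol above the complex of the two partners; N6-N8 is 2.13 Å long (bond order 0.41), C4-C3 is 1.98 Å long (0.58).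

Do C4-C3 and N6-N8 change together or one after the other? C4-C3 reaches half of its change at 43% of the stretch of the path in which the bonds change, and N6-N8 reaches half of its change at 61% of that stretch.

And at the far side of the stretch, what has become of N6-N8 and C4-C3? 96% into the stretch of the path in which the bonds change, the electronic energy at B3LYP-D3(BJ)/def2-SVP in the gas phase stands at 17.6 kcal/mol below the complex of the two partners; N6-N8 is 1.50 Å long (bond order 1.00), C4-C3 is 1.56 Å long (0.96).

Even so, the point at 96% of that stretch is not the path's end: its energy stands 8.7 kcal/mol above the minimum at the product end of the path. The calculation gives a reaction energy in electronic energy between the minima at the two ends of the path at B3LYP-D3(BJ)/def2-SVP in the gas phase that comes to -26.3 kcal/mol.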